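Look at this reaction, class: `CS(=O)(=O)[N:5]=[N+:9]=[N-:6].C[CH:1]=[CH2:3]>>CS(=O)(=O)[N:5]1[N:9]=[N:6][C@H:1](C)[CH2:3]1`. Two bonds form, N5-C3 and N6-C1. C3-C1 drops to a single bond, and so does N5-N9. What do you get? A ring of five atoms: N5, N9, N6, C1 and C3.

Now make one change. In `[CH2:3]=[CH:1]C` the group on C1 is methyl; in `[CH2:3]=[CH:1]N(C)C(C)=O` the group on C1 is acetyl(methyl)amino. The other molecule, `CS(=O)(=O)[N:5]=[N+:9]=[N-:6]`, stays as it was. Where does that group sit? Directly on C1, an atom that gains a bond in N6-C1. C3, the other end of the double bond, carries hydrogens alone in both members. What does this change do to the barrier, and what do you find at the transition state of each member?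

The level is ωB97M-V/def2-TZVP//B3LYP-D3(BJ)/def2-SVP in the gas phase, the energies are given in electronic energy and a barrier is counted from the separated molecules, unless something else is named. On that footing, going from the methyl member to the acetyl(methyl)amino member raises the barrier in electronic energy above the separated molecules at ωB97M-V/def2-TZVP//B3LYP-D3(BJ)/def2-SVP in the gas phase by 3.7 kcal/mol, from 19.4 kcal/mol to 23.1 kcal/mol. Now the level of the geometries: the barrier in electronic energy above the separated molecules at B3LYP-D3(BJ)/def2-SVP in the gas phase for the methyl member, 12.7 kcal/mol, is lower than that for the acetyl(methyl)amino member, 15.2 kcal/mol.

Before you look at the transition states, one convention: the charges are IAO charges and the bond orders are of Wiberg's kind, in the IAO basis, at B3LYP-D3(BJ)/def2-SVP. You are looking at two saddle points, and the transition state is early in both members. The group stands on C1. The bond to ask about now is N6-C1, and beside it N5-C3. How do those two compare in the acetyl(methyl)amino member? N5-C3 and N6-C1 are about equally far along at the transition state of the acetyl(methyl)amino member. And across the pair? The two members are about the same in the mean share of their change in bond order that the two forming bonds have made, the charge on C3 and the synchronicity, all at the transition state. Where does each step end? The reaction energy in electronic energy between the separate, relaxed molecules of the two sides at ωB97M-V/def2-TZVP//B3LYP-D3(BJ)/def2-SVP in the gas phase for the methyl member, -31.4 kcal/mol, is lower than that for the acetyl(methyl)amino member, -27.4 kcal/mol.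

What remains is the charge on the reacting atoms. Begin at C1, the carbon that carries the group: the charge on C1 at the transition state of the methyl member, -0.11 e, is more negative than that at the transition state of the acetyl(methyl)amino member, -0.06 e. Go to N5, the nitrogen that bonds to C3: the charge on N5 at the transition state of the methyl member, -0.46 e, is more negative than that at the transition state of the acetyl(methyl)amino member, -0.43 e. Now N6, the nitrogen that bonds to C1: the charge on N6 at the transition state of the acetyl(methyl)amino member, -0.17 e, is more negative than that at the transition state of the methyl member, -0.11 e. Does the charge on N6 go along with the barrier in this pair?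

In this pair the lower barrier in electronic energy above the separated molecules at ωB97M-V/def2-TZVP//B3LYP-D3(BJ)/def2-SVP in the gas phase goes with the less negative charge on N6 at the transition state.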